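The bonds to be made and broken are read off the labels of `COC[C:8]#[N+:9][N-:7][CH:2]=[CH2:4]>>COC[C:8]1=[N:9][N:7]=[CH:2][CH2:4]1`.

The step drawn here, read from left to right, is a 1,5-electrocyclisation of an N-vinyl nitrile imine.

On the left stands `[CH2:4]=[CH:2][N-:7][N+:9]#[C:8]COC`, an open chain whose reacting spine runs C8, N9, N7, C2, C4. C8 carries the methoxymethyl group, a methylene linked through oxygen to a methyl group, and this side chain stands on none of the bonds that change. C8 is joined to N9 by a triple bond. N9 bears the formal positive charge. N7, its neighbour through a single bond, bears the formal negative charge. N7 is bonded in turn to C2 of the vinyl group. C2 bears one hydrogen, and C4, joined to C2 by a double bond, is the methylene end of the chain with two hydrogens. C8 and C4 are the two ends of the spine, and the reactant has no bond between them.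

One new bond has to be made: C8-C4 forms and closes the chain. No bond in the spine breaks outright, and the remaining changes are changes of order. C8-N9 drops to a double bond. C2-C4 drops to a single bond. N7-C2 rises to a double bond. N7-N9 is drawn as a single bond on both sides of the arrow. No hydrogen changes its place in the drawn reaction.

On the right stands `COC[C:8]1=[N:9][N:7]=[CH:2][CH2:4]1`, a five-membered ring of three carbons and two nitrogens, with no formal charge on any atom. Its two double bonds are C8-N9 and N7-C2. C8 keeps the methoxymethyl group, and C4 is now a ring methylene.

Counted from the reactant at its lowest located minimum; in this class one molecule passes through the saddle point; all at B3LYP-D3(BJ)/def2-SVP, geometries and harmonic frequencies too, as an ideal gas at 298.15 K and 1 atm.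

Added here are the changes in zero-point energy and thermal enthalpy and the entropy term, which is minus the temperature times the change in entropy.

In electronic energy 16.7 kcal/mol, in free energy 17.4 kcal/mol: this reaction's correction comes to +0.7 kcal/mol.

The entropy term alone comes to +2.1 kcal/mol: a single molecule keeps its translation and nearly all its rotation on the way to the saddle point.

In the 99 reactions counted for this class the median correction is +0.7 kcal/mol, four in five from -0.1 kcal/mol to +1.2 kcal/mol; here it lies inside that range.

What to try on a further reaction of the class: add 0.7 kcal/mol, allow a margin of 0.8 kcal/mol; at least four cases in five stayed inside that.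

16.7 kcal/mol plus 0.7 kcal/mol makes 17.4 kcal/mol; computed: 17.4 kcal/mol; the gap, 0.0 kcal/mol, lies inside the margin.

How often such an estimate holds was counted on some computed cases of the class; for further cases it may hold less often.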